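The drawn reaction, `c1ccc([CH:9]=[N+:3]=[N-:6])cc1.N#CC[C:5]#[CH:2]>>N#CC[C:5]1=[CH:2][C@H:9](c2ccccc2)[N:3]=[N:6]1`, puts a phenyl group and one hydrogen on the diazo carbon C9, a cyanomethyl group on the alkyne carbon C5, and one hydrogen on the alkyne carbon C2. As drawn, from left to right, this step is a 1,3-dipolar cycloaddition of a diazo compound to an alkyne. Two new bonds form, C9-C2 and N6-C5. In the same step C9-N3 drops to a single bond, and the triple bond C2-C5 is drawn as a double bond in the product. The product is a five-membered ring that carries the phenyl group on C9 and the cyanomethyl group on C5.

From these structures one would expect the phenyl group on C9 to delocalize the dipole and to ease the climb somewhat. The forecaster reasoned that the cyanomethyl group should have a weak influence on the triple bond. It judged that the alkyne would behave as a nearly unactivated dipolarophile. For the energy of the whole step, the forecaster reasoned that two pi bonds would give way to two sigma bonds. It expected that gain to outweigh the loss of the alkyne pi bond and of the stabilization within the diazo group.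

The calculated transition state holds the reacting atoms in a ring of five atoms. Here the level is ωB97M-V/def2-TZVP//B3LYP-D3(BJ)/def2-SVP in the gas phase, energies are told in electronic energy and a barrier is measured from the separated molecules, save where something else is named. For the bare electronic energy, the calculation gives a barrier of 14.2 kcal/mol at ωB97M-V/def2-TZVP//B3LYP-D3(BJ)/def2-SVP in the gas phase, in electronic energy, above the separated molecules. The blind forecast of 17.0 kcal/mol for the barrier in electronic energy above the separated molecules at ωB97M-V/def2-TZVP//B3LYP-D3(BJ)/def2-SVP in the gas phase was 2.8 kcal/mol too high.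

The next entry on the ladder of energies is a barrier of 15.1 kcal/mol at ωB97M-V/def2-TZVP//B3LYP-D3(BJ)/def2-SVP in the gas phase, in electronic energy with zero-point energy, above the separated molecules. Thermal terms then bring a barrier of 14.7 kcal/mol at ωB97M-V/def2-TZVP//B3LYP-D3(BJ)/def2-SVP in the gas phase, in enthalpy, above the separated molecules. The step to free energy opens with a barrier of 26.9 kcal/mol at ωB97M-V/def2-TZVP//B3LYP-D3(BJ)/def2-SVP in the gas phase, in free energy (harmonic, 1 atm), above the separated molecules. The treatment of the low modes then brings a barrier of 28.1 kcal/mol at ωB97M-V/def2-TZVP//B3LYP-D3(BJ)/def2-SVP in the gas phase, in free energy (low modes after Grimme, 1 atm), above the separated molecules.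

The standard state of a free energy for dissolved molecules is the reference at which each species is counted, a molar concentration in place of a fixed pressure. On that footing the harmonic treatment yields a barrier of 25.0 kcal/mol at ωB97M-V/def2-TZVP//B3LYP-D3(BJ)/def2-SVP in the gas phase, in free energy (harmonic, 1 M), above the separated molecules. The treatment of the low modes there yields a barrier of 26.2 kcal/mol at ωB97M-V/def2-TZVP//B3LYP-D3(BJ)/def2-SVP in the gas phase, in free energy (low modes after Grimme, 1 M), above the separated molecules.

The step leads to a -52.3 kcal/mol reaction energy at ωB97M-V/def2-TZVP//B3LYP-D3(BJ)/def2-SVP in the gas phase, in electronic energy, between the minima at the two ends of the path. The geometry method returns a -46.5 kcal/mol reaction energy at B3LYP-D3(BJ)/def2-SVP in the gas phase, in electronic energy, between the minima at the two ends of the path. The calculation also holds a -56.4 kcal/mol reaction energy at ωB97M-V/def2-TZVP//B3LYP-D3(BJ)/def2-SVP in the gas phase, in electronic energy, between the separate, relaxed molecules of the two sides. The blind forecast of -40.0 kcal/mol for the reaction energy in electronic energy between the separate, relaxed molecules of the two sides at ωB97M-V/def2-TZVP//B3LYP-D3(BJ)/def2-SVP in the gas phase was 16.4 kcal/mol too high.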